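`N(C)C(=O)c1cc(F)c(c(F)c1)-c1n([CH2:6][C@@H:5]2[CH2:7][CH2:4][CH2:1][N:3]([CH2:2]2)C(=O)CC)c2ccccc2n1`

The groups beside the moving ring are a propanoyl amide on N3 and, on C5, the methylene C6, which leads to a benzimidazole nitrogen; that benzimidazole carries a difluorophenyl ring ending in a methyl amide: `N(C)C(=O)c1cc(F)c(c(F)c1)-c1n([CH2:6][C@@H:5]2[CH2:7][CH2:4][CH2:1][N:3]([CH2:2]2)C(=O)CC)c2ccccc2n1`. The ring atoms C1, C4, C7, C5, C2 and N3 do the moving. No bond forms or breaks: this is a piperidine ring moving out of its chair. Of the ring carbons, C5 alone bears a substituent, whereas C1, C2, C4 and C7 are methylene groups, and N3 sits between C1 and C2 with its carbonyl carbon outside the ring. A neural network potential named OrbMol v2 supplied structures and energies. The drawing leaves several matters open. Where does C6 stand at the start, and which form does the ring reach from there? Does N3 stay planar along the way, and how deep does the ring pucker at each point? What does the step cost in energy, and where does it end? C6 on C5 is equatorial in the starting chair. A chair stands at the start and a twist-boat at the end. The angle sum at N3 reads 360° at the top of the barrier, against about 355° in the chair and about 360° in the twist-boat. The ring's puckering amplitude is 0.56 Å in the chair, 0.61 Å at the top of the barrier and 0.76 Å in the twist-boat. The potential was trained to match ωB97M-V/def2-TZVPD. The energies of the three points come next. Counting starts at the starting minimum, with gas-phase electronic energy. The step from the chair costs a barrier of 7.4 kcal/mol. The barrier rests on one starting conformer. Counted from the start, the final form is 4.4 kcal/mol higher. The twist-boat faces a return barrier of 3.0 kcal/mol. The step stops before the opposite chair, which was not computed.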